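`C[C@@H]1C[C@:7]2(C)[N:4]=[N:2][C@H:5]1[N:8]=[N:3]2>>C[C@@H]1C[C:7](C)=[N:4][N:2]=[CH:5]1.[N:8]#[N:3]`

`C[C@:7]12C[C@H](C(N)=O)[C@H:5]([N:2]=[N:4]1)[N:8]=[N:3]2>>C[C:7]1=[N:4][N:2]=[CH:5][C@@H](C(N)=O)C1.[N:8]#[N:3]`

The pair shown is made of two reactions of a single class: each time, from left to right as drawn, a retro-Diels-Alder loss of dinitrogen from the bridged adduct of an azine and an alkene or allene.

In both the methyl member and the carbamoyl member, the left-hand side is one bridged bicycle with C7 and C5 as its bridgehead atoms. Three bridges join these two atoms: N4 and N2, doubly bonded to each other; N3 and N8, also doubly bonded to each other; and a two-carbon bridge, made of a methylene carbon on C7 and a methine carbon on C5. C7 bears a methyl group in both members. Each right-hand side consists of two molecules: a six-membered ring of C7, N4, N2, C5 and the two carbons of the former bridge, and dinitrogen, made of N3 and N8. The bonds C7-N3 and N8-C5 break, and no pair of atoms is newly joined. C7-N4 and C5-N2 each rise to a double bond, N2-N4 drops to a single bond, and N3-N8 rises to a triple bond. The one changed group stands on the methine carbon: a methyl group in the methyl member, a carbamoyl group in the carbamoyl member. On both sides of each reaction, that carbon is bonded to C5, which places the group next to an atom whose bonds change. The methylene carbon stands between that carbon and C7.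

Right-hand side less left-hand side, taken between the separate, relaxed molecules of the two sides: that is either member's reaction energy; the four numbers rest on the structures optimised in the gas phase; lower means more negative or less positive, and a lower member is named only where the two differ by more than 1.0 kcal/mol; the four reaction energies are electronic energies, computed at B3LYP-D3(BJ)/def2-SVP. For the reaction energy in the gas phase the calculation returns -32.2 kcal/mol for the methyl member and -34.3 kcal/mol for the carbamoyl member; the two differ by 2.1 kcal/mol, with the carbamoyl member the lower. In a conductor-like polarizable continuum model of toluene, -32.4 kcal/mol is computed as the reaction energy of the methyl member, -33.5 kcal/mol as that of the carbamoyl member; the two differ by 1.1 kcal/mol, with the carbamoyl member the lower. On paper, the carbamoyl member's reaction forwards and the methyl member's backwards add up to an exchange, whose energy is the carbamoyl member's reaction energy less the methyl member's. On going from the gas phase to the conductor-like model of toluene the reaction energy of the methyl member shifts by -0.2 kcal/mol, the one of the carbamoyl member by +0.8 kcal/mol; that takes the difference from -2.1 kcal/mol to -1.1 kcal/mol: a change of 1.0 kcal/mol. For 416 counted pairs from 385 reactions of the class, this change of medium shifts a reaction energy by 1.3 kcal/mol and the difference within a pair by 0.2 kcal/mol, median sizes; in eight pairs out of ten the difference changes by at most 0.4 kcal/mol; a lower member is named in the gas phase in 191 pairs; in the conductor-like model of toluene that member stays lower in 179, gives way in none, and the call is too close in 12; this pair is one of the pairs counted for the class. If a pair is a new one of this class, estimate the difference in the conductor-like model of toluene by the one in the gas phase; eight times out of ten the two lie within 0.4 kcal/mol; the lower member stays the lower in 179 of 191 pairs that can be ranked; a difference changes by 0.2 kcal/mol in the median, a reaction energy on its own shifts by 1.3 kcal/mol: at least twice as much; agreement between the two settings is counted; the accuracy of the continuum model is a separate matter. This pair: a change of 1.0 kcal/mol in the difference, outside the 0.4 kcal/mol that covers eight pairs in ten; the ranking is the same both times: the carbamoyl member lies lower in the gas phase and in the conductor-like model of toluene.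

How often such an estimate holds was counted on some computed cases of the class; for further cases it may hold less often.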